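For the reaction `C[CH:3]1[CH2:5][O:4][CH:6]1N>>C/[CH:3]=[CH:6]/N.[O:4]=[CH2:5]`, what separates the barriers from the two calculations, where does this step stand in its class, and what allowance does that leave for a next step of the class? In the reactant `C[CH:3]1[CH2:5][O:4][CH:6]1N`, a methyl group sits on C3 and an amino group sits on the neighbouring ring carbon C6. The class of this step gathers steps that start from one molecule, drawn from two public data sets and recomputed alike, in each of which, as here, a carbon-carbon bond breaks, a carbon-oxygen bond breaks, a carbon-carbon single bond becomes a double bond and a carbon-oxygen single bond becomes a double bond. Membership goes by the changing bonds and by which of them share an atom, not by what else the molecule bears; the largest member has 9 non-hydrogen atoms. The reactant is a saturated four-membered ring of three carbons and one oxygen, with its atoms in the order C3, C5, O4, C6. C3 bears one hydrogen beside its methyl group, and C6 bears one hydrogen beside its amino group. C5 is a methylene carbon, and O4 carries nothing beyond its two ring bonds. Two ring bonds break in this step, C3-C5 and C6-O4. C6-C3 rises to a double bond, and C5-O4 rises to a double bond. Two molecules result: `C/[CH:3]=[CH:6]/N`, an alkene with the methyl group and the amino group drawn trans across the new double bond, and formaldehyde `[CH2:5]=[O:4]`, built from C5 and O4. At the saddle point the reacting atoms C3, C5, O4 and C6 form a ring of four atoms. Gas phase, electronic energies, barriers from the minimum at the reactant end of the path; the geometries come from B3LYP-D3(BJ)/def2-SVP. The barrier of this step: 44.5 kcal/mol at B3LYP/def2-SVP; 43.8 kcal/mol at B3LYP-D3(BJ)/def2-SVP; the move, -0.7 kcal/mol. That move has a median of -0.5 kcal/mol in its class (99 steps computed alike) and runs from -0.8 kcal/mol to -0.2 kcal/mol in eight of ten: this step lies inside that span. For a next step of this class computed alike, add the class's median to its barrier at B3LYP/def2-SVP and allow 0.3 kcal/mol either way for the barrier at B3LYP-D3(BJ)/def2-SVP: in the class itself that held for eight of ten or more of the steps. This step's own barriers, 44.5 kcal/mol at B3LYP/def2-SVP and 43.8 kcal/mol at B3LYP-D3(BJ)/def2-SVP, differ by 0.7 kcal/mol; adding the median gives 44.0 kcal/mol and leaves 0.2 kcal/mol: within the allowance. This step is itself among the 99 steps counted.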